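What does this step do to its bonds, and what margin should a barrier for a related step carry?

Start with the groups on the reacting atoms, as drawn in `CCO[C@:6]1(C)[CH:9]=[CH:2][O:3]1>>CCO/[C:6](C)=[CH:9]/[CH:2]=[O:3]`: C6 carries an ethoxy group and a methyl group, while C9 and C2 each carry one hydrogen. As drawn, from left to right, this step is a four-electron ring opening of a 2H-oxete. The reactant is a four-membered ring of O3, C2, C9 and C6, with C6 as a stereocentre. O3-C6 breaks, and the ring opens to a chain. C6-C9 rises to a double bond, C2-C9 drops to a single bond, and O3-C2 rises to a double bond. The product is an open-chain aldehyde, with O3 as the carbonyl oxygen on C2 and with the ethoxy group trans to C2 across C6-C9.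

The level is B3LYP-D3(BJ)/def2-SVP throughout, and the kind of energy is electronic; barriers are heights above the reactant at its lowest located minimum; the structures are the gas-phase ones throughout, and a solvent model is laid on them in single-point calculations. This step's barrier is 8.9 kcal/mol in the gas phase and 6.5 kcal/mol in a conductor-like polarizable continuum model of acetonitrile, and the shift is -2.4 kcal/mol. Looking at all 318 counted steps of this class, a median shift of -1.7 kcal/mol is found, and a span of -2.4 kcal/mol to -0.8 kcal/mol for eight of ten; this step belongs to those counted and lies at the lower edge of that span. Turning to a further step of this class, the estimate of the barrier in the conductor-like model of acetonitrile is the value in the gas phase less 1.7 kcal/mol, plus or minus 0.9 kcal/mol, the farthest that the span runs from its median; what the margin covers is the shift's spread among the counted steps, not a model's error; with 0.9 kcal/mol of margin on 1.7 kcal/mol, eight cases of ten share the sign of the shift, while its size runs from -2.4 kcal/mol to -0.8 kcal/mol. With this step's own numbers the rule reads 8.9 kcal/mol less 1.7 kcal/mol, or 7.2 kcal/mol; in the conductor-like model of acetonitrile the calculation finds 6.5 kcal/mol, so that 0.7 kcal/mol lies between the two, inside the margin; without the 1.7 kcal/mol of the rule the gap is 2.4 kcal/mol.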